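Nitro member: `[CH2:2]=[N+:7]=[N-:9].C[C:6]([N+](=O)[O-])=[CH2:8]>>C[C:6]1([N+](=O)[O-])[CH2:2][N:7]=[N:9][CH2:8]1`

Isopropyl member: `[CH2:2]=[N+:7]=[N-:9].CC(C)[C:6](C)=[CH2:8]>>CC(C)[C:6]1(C)[CH2:2][N:7]=[N:9][CH2:8]1`

The two reactions shown share their class: either one, taken from left to right as drawn, is a 1,3-dipolar cycloaddition of a diazo compound to an alkene.

Same in both members: the left-hand side holds two molecules. One is the diazo compound, with C2 bonded to N7 and N7 to N9, a positive formal charge drawn on N7 and a negative one on N9. The other is an alkene, with C6 doubly bonded to C8 and a methyl group on C6. The right-hand side holds one molecule, with a ring of five atoms running C2, N7, N9, C8, C6. Two new bonds form: C2-C6 and N9-C8. C2-N7 drops to a single bond, and C6-C8 drops to a single bond. The formal charges on N7 and N9 are gone on the right-hand side. The one changed group: the nitro member has a nitro group on C6, the isopropyl member an isopropyl group. That group sits directly on C6, an atom whose bonds change. On the left-hand side C6 is an alkene carbon; on the right-hand side it is a ring carbon bonded to C2 and C8.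

Two reaction energies within 1.0 kcal/mol of each other are too close to call; otherwise the more negative one is named as the lower; the same structures, those optimised in the gas phase, are used in both media; for both members the reaction energy is taken between the separate, relaxed molecules of the two sides, right-hand side less left-hand side; the reaction energies compared are electronic ones, from the single level B3LYP-D3(BJ)/def2-SVP.

In the gas phase, -33.1 kcal/mol is computed as the reaction energy of the nitro member, -31.4 kcal/mol as that of the isopropyl member, so that the nitro member lies 1.7 kcal/mol lower.

Taken in a conductor-like polarizable continuum model of toluene, the reaction energy is -34.1 kcal/mol in the nitro member's case and -32.7 kcal/mol in the isopropyl member's: a difference of 1.4 kcal/mol, and the nitro member lies lower.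

Run the isopropyl member's reaction forwards and the nitro member's backwards, on paper: the energy of that exchange is the isopropyl member's reaction energy less the nitro member's.

Putting the conductor-like model of toluene in place of the gas phase shifts the nitro member's reaction energy by -1.0 kcal/mol and the isopropyl member's by -1.3 kcal/mol; the difference between the two changes by 0.3 kcal/mol, from +1.7 kcal/mol to +1.4 kcal/mol.

From 150 reactions of this class 132 pairs were formed and counted: this change of medium shifts a reaction energy by 0.9 kcal/mol and the difference within a pair by 0.3 kcal/mol, median sizes; in eight pairs out of ten the difference changes by at most 0.7 kcal/mol; a lower member can be named in the gas phase in 92 pairs: in the conductor-like model of toluene the same member is lower in 88, the other in none, and the call is too close in 4; this pair is part of that count.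

If a further pair from the class is to be judged, the difference in the conductor-like model of toluene can be put equal to the one in the gas phase, a rule that is off by 0.7 kcal/mol or less eight times out of ten; the ranking is kept in 88 of 92 ranked pairs; one reaction energy alone shifts by 0.9 kcal/mol in the median, at least double the 0.3 kcal/mol of a difference; the 0.7 kcal/mol reflects how the differences scatter, not how accurate the continuum model is.

The rule, applied to this pair, misses by 0.3 kcal/mol, within the 0.7 kcal/mol allowed; the nitro member stays the lower member, in the gas phase and in the conductor-like model of toluene.

How often such an estimate holds was counted on some computed cases of the class; for further cases it may hold less often.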